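As drawn, the reacting atoms carry their groups in plain view: `CCOC(=O)[N-:3]/[N+:2](C)=[N:9]/C.C[CH:4]=[CH2:1]>>CCOC(=O)[N:3]1[N:2](C)[N:9](C)[CH2:1][C@@H:4]1C`. As drawn, from left to right, this step is a 1,3-dipolar cycloaddition of an azimine to an alkene. The azimine `CCOC(=O)[N-:3]/[N+:2](C)=[N:9]/C` is a chain of three nitrogen atoms. N3, at one end, bears the formal negative charge and an ethoxycarbonyl group, whose carbonyl carbon is bonded directly to it. N2, in the middle, bears the formal positive charge and a methyl group. N9, at the other end, is drawn double-bonded to N2 and bears a methyl group of its own. The alkene `C[CH:4]=[CH2:1]` is propene: C4 carries a methyl group and one hydrogen, and C1 is a methylene end with two hydrogens. Two bonds form: N9-C1 and N3-C4. N9-N2 drops to a single bond, and C1-C4 drops to a single bond. The product `CCOC(=O)[N:3]1[N:2](C)[N:9](C)[CH2:1][C@@H:4]1C` is drawn with no formal charges; it holds a five-membered ring of N3, N2, N9, C1 and C4, and C4 is drawn as a defined stereocentre. All barriers rest on electronic energies from B3LYP-D3(BJ)/def2-SVP; nothing was optimised in a solvent model: the gas-phase geometries are kept, and the energy in such a model is computed on them as they are; every barrier is taken from the separated molecules. This step has a barrier of 4.0 kcal/mol in the gas phase and one of 6.9 kcal/mol in a conductor-like polarizable continuum model of toluene; the shift with the change of medium is +2.9 kcal/mol. Across the 203 steps counted in this class, the barrier shifts by a median of +2.3 kcal/mol, in eight of ten steps by +1.0 kcal/mol to +3.5 kcal/mol; this step belongs to those counted and lies within that span. As for a further step of this class, the class's rule gives that step's barrier in the conductor-like model of toluene as the one in the gas phase plus 2.3 kcal/mol; the margin that goes with the estimate is 1.3 kcal/mol, the farthest that the span runs from its median; such a margin leaves the continuum model's own error aside; with 1.3 kcal/mol of margin on 2.3 kcal/mol, eight cases of ten share the sign of the shift, while its size runs from +1.0 kcal/mol to +3.5 kcal/mol. Worked through for this step, 4.0 kcal/mol plus 2.3 kcal/mol equals 6.3 kcal/mol, while the conductor-like model of toluene gives 6.9 kcal/mol, and that leaves 0.6 kcal/mol, inside the margin; the barrier in the gas phase, left as it is, lies 2.9 kcal/mol from the value computed in the conductor-like model of toluene. With the geometries unchanged, a better level, ωB97M-V/def2-TZVP, gives this step a gas-phase barrier of 11.0 kcal/mol.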